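`CCOC(=O)[C:6]1=[C:9](C#N)[C@H:4]2O[C@@H:7]1[CH:8]=[CH:3]2`

In the reactant the ethyl ester group sits on C6 and the cyano group on C9, the two ends of the C6-C9 double bond, and next to them stand C7 and C4, each with one hydrogen and a bond to the bridging oxygen. The whole step is `CCOC(=O)[C:6]1=[C:9](C#N)[C@H:4]2O[C@@H:7]1[CH:8]=[CH:3]2>>CCOC(=O)[C:6]#[C:9]C#N.o1[cH:4][cH:3][cH:8][cH:7]1`. As drawn, from left to right, this step is a retro-Diels-Alder loss of an alkyne from a 7-oxanorbornadiene to a furan. On the left stands one bicyclic molecule, `CCOC(=O)[C:6]1=[C:9](C#N)[C@@H:4]2[CH:3]=[CH:8][C@H:7]1O2`. Its carbon skeleton is a six-membered ring with an oxygen bridge across it. C3 and C8 share the other double bond of the reactant, and each carries one hydrogen. On the right stand two separate molecules. One is the open-chain alkyne `CCOC(=O)[C:6]#[C:9]C#N`, whose triple bond joins C6 and C9. The other is furan, `[cH:8]1[cH:3][cH:4]o[cH:7]1`, a five-membered ring with one oxygen, where C3 and C8 sit between C4 and C7. Two bonds break: C4-C9 and C7-C6. No bond forms between atoms that were apart in the reactant. With furan written in alternating bonds, C4-C3 rises to a double bond, C8-C7 rises to a double bond, and C3-C8 drops to a single bond, while C6-C9 becomes a triple bond. The energies are electronic, in the gas phase; reaction energies are differences between the separate, relaxed molecules of the two sides; both levels are run on one set of geometries, from B3LYP-D3(BJ)/def2-SVP. This step's reaction energy reads 19.3 kcal/mol at M06-2X/def2-TZVP and 24.3 kcal/mol at ωB97M-V/def2-TZVP: the reaction energy shifts by +5.0 kcal/mol. Over 242 counted steps of this class, the shift has a median of +4.5 kcal/mol, eight of ten from +3.7 kcal/mol to +5.5 kcal/mol; this step, one of those counted, lies inside that span. As to a further step of the class, the class's rule gives its reaction energy at ωB97M-V/def2-TZVP as the one at M06-2X/def2-TZVP plus 4.5 kcal/mol, give or take 1.0 kcal/mol (how far the span above reaches from its median); what the margin covers is the shift's spread among the counted steps, not the error of either level. This step by the rule: 19.3 kcal/mol plus 4.5 kcal/mol comes to 23.8 kcal/mol, against 24.3 kcal/mol at ωB97M-V/def2-TZVP; the difference, 0.5 kcal/mol, is inside the margin.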